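Notes on one step, drawing before anything else: `C[C:8](=[NH:5])[O:3][CH2:6]/[CH:2]=[CH:9]/c1cccnc1>>C[C:8]([NH:5][C@@H:9](c1cccnc1)[CH:2]=[CH2:6])=[O:3]`. Left side first. C8 carries a methyl group, a double bond to N5 and a single bond to O3, and N5 carries one hydrogen. O3 sits on the methylene carbon C6, C6 is bonded to C2, and C2 is double-bonded to C9. C9 bears the pyridine ring, and the double bond between C2 and C9 is drawn trans. Now the right side. N5 has a single bond to C8 and a new bond to C9. C9 is a stereocentre carrying the pyridine ring, one hydrogen, N5 and C2. C2 is double-bonded to C6, a methylene end. O3 stands on C8 as the carbonyl oxygen. The methyl group on C8 and the pyridine ring are the same on both sides.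

So the bookkeeping runs like this. N5-C9 forms and O3-C6 breaks. C8-O3 rises to a double bond, and C6-C2 rises to a double bond. N5-C8 drops to a single bond, and C2-C9 drops to a single bond.

The step drawn here, read from left to right, is a [3,3]-sigmatropic rearrangement of an allylic imidate to an amide (the Overman type).

For the numbers that come, unless the sentence names something else, read every energy as electronic energy at B3LYP-D3(BJ)/def2-SVP in the gas phase and every barrier as measured from the minimum at the reactant end of the path. Also, the charges are IAO charges and the bond orders are of Wiberg's kind, in the IAO basis. Along the path the bonds change in one stage. In the calculation, the reacting atoms O3, C8, N5, C9, C2 and C6 form a ring of six atoms at the transition state, and its shape is a chair.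

Where does the transition state lie on the path? 44% of the stretch of the path in which the bonds change lies before the transition state. There, look at N5-C9 and O3-C6: at 44% of the stretch of the path in which the bonds change, the electronic energy at B3LYP-D3(BJ)/def2-SVP in the gas phase is 37.1 kcal/mol above the minimum at the reactant end of the path, with N5-C9 at 2.16 Å (bond order 0.32), O3-C6 at 1.98 Å (0.37).

How high does the transition state stand? The calculation gives a barrier of 37.1 kcal/mol in electronic energy above the minimum at the reactant end of the path at B3LYP-D3(BJ)/def2-SVP in the gas phase. Beside it stands a barrier of 41.3 kcal/mol in electronic energy above the minimum at the reactant end of the path at ωB97M-V/def2-TZVP//B3LYP-D3(BJ)/def2-SVP in the gas phase.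

Is this transition state early, central or late by bond order? At the transition state the two forming and breaking bonds stand, on average, at 47% of their change in bond order; under 40% counts as early and over 60% as late, so it is central; the per cent of the stretch measures something else, the place on the way.

Then N5-C9 and O3-C6 once again: at 95% of the stretch of the path in which the bonds change, the electronic energy at B3LYP-D3(BJ)/def2-SVP in the gas phase is 15.0 kcal/mol above the minimum at the reactant end of the path, with N5-C9 at 1.62 Å (bond order 0.87), O3-C6 at 2.39 Å (0.04). The point at 95% of that stretch is not the path's end: its energy stands 26.6 kcal/mol above the minimum at the product end of the path. For the whole step, the computed result is a reaction energy that comes to -11.6 kcal/mol in electronic energy between the minima at the two ends of the path at B3LYP-D3(BJ)/def2-SVP in the gas phase.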